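Bond to break in `O=[C:7]1[CH:2]=[CH:3][C@H:8]1C1OCCO1>>O=[C:7]=[CH:2]/[CH:3]=[CH:8]\C1OCCO1`: C7-C8, and the drawing has no bond forming between atoms that were unbonded. The starting molecule is a ketone with a four-membered carbon ring. Going round it, C7 carries the carbonyl oxygen, C2 and C3 are the two alkene carbons with one hydrogen each, and C8, saturated and stereogenic, is bonded back to C7. C8 bears one hydrogen and the molecule's one substituent, a five-membered cyclic acetal of three carbons and two oxygens, attached through the carbon that holds both oxygens. Note to self: C7-C8 breaks, the four-membered ring opens, and the product is an open chain ending in a ketene. C7-C2 rises to a double bond, which gives C7 two double bonds, one to oxygen and one to C2. C2-C3 drops to a single bond. C3-C8 rises to a double bond, and C8 now bears its hydrogen and the acetal ring, drawn cis to C2 across that new double bond.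

31 reactions that we have computed ourselves make up a card (the numbers of one class's reactions, counted together) of this reaction's class: each is, as drawn, an electrocyclic ring opening of a cyclobutenone to a vinylketene; these reactions all start from a cyclobutenone with one group or two groups at position 4 and a substituted alkyl group at position 3 or 4; the card takes, of each reaction, the path that forms the new stereogenic double bond in the (Z) form. Measured from the minimum at the reactant end of the path, every barrier here is an electronic energy at ωB97M-V/def2-TZVP//B3LYP-D3(BJ)/def2-SVP in the gas phase. The card's median barrier is 30.5 kcal/mol, and eight of ten of its barriers lie between 24.9 kcal/mol and 32.5 kcal/mol. For a member left out, the estimate by the others' median lies 3.1 kcal/mol from its calculated barrier on the mean; it comes within two kcal/mol for 45% of the members. For this reaction, left out of the count, the card says 30.0 kcal/mol. The barrier that the calculation finds for this reaction is 30.5 kcal/mol. Of the card's barriers eight in ten fill a range, and this one lies inside it. By 0.5 kcal/mol the estimate is too low: a miss smaller than the card's mean error, 3.1 kcal/mol. At the saddle point, C7-C8 measures 2.09 Å to 2.18 Å in eight of ten of the card's reactions, 2.12 Å by the card's estimate and 2.17 Å in the calculation.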